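Notes to self on one fragmentation step. The forecaster thought first of the small ring that the hydrogen shift would need, and it reasoned from there that the barrier should be very high.

Before the rest of that reasoning, the structures as drawn. The reactant is `CN(O)C(=O)/C(N)=N\N`, with labels `N/N=C(/N)[C:7](=O)[N:4](O)[CH3:5]`. N4 carries a hydroxyl group, the methyl carbon C5 and the carbonyl carbon C7. C7 in turn is bonded to the carbon that bears an amino group and the carbon-nitrogen double bond to the hydrazone nitrogen. The products are `[CH2:5]=[N:4]O` and `N/N=C(/N)[CH:7]=O`. Setting the two sides next to each other, H5 sits on C5 in the reactant and on C7 in the product. In bond terms, C5-H5 breaks, N4-C7 breaks and C7-H5 forms. C5-N4 is drawn single in the reactant and rises to a double bond in the oxime product. The whole labelled step is `N/N=C(/N)[C:7](=O)[N:4](O)[CH3:5]>>O[N:4]=[CH2:5].N/N=C(/N)[CH:7]=O`. The reacting atoms C5, N4, C7 and H5 form a ring of four atoms at the transition state.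

Back to the forecast. The forecaster mistook C5-H5, which is α to nitrogen, for an unactivated bond from carbon to hydrogen, and it reasoned that breaking this bond and handing the hydrogen to a carbonyl carbon should be costly in a closed-shell four-centre arrangement. It thought that the amide-type stabilisation between N4 and C7 would have to be given up, and it thought that the hydroxyl group on N4 would have weakened this stabilisation beforehand. The forecaster argued that the lone pair of the hydroxyl oxygen should help the developing double bond of the oxime. It also expected the substituent on C7 to support acyl character as N4-C7 stretches. Weighing these, the forecaster expected a barrier in the lower part of the range that it thought usual for such eliminations.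

On geometry, the forecaster pictured N4-C7 as substantially cleaved at the saddle point, with an acyl-like fragment. It expected H5 to lie between C5 and C7 with hydride-like character. The forecaster judged that the forming C7-H5 contact should be noticeably stretched compared with a normal bond from carbon to hydrogen. The forecaster concluded that the transition state should be late, because it thought the amide bond would be largely broken and the reaction energetically costly.

Bond orders (Wiberg, IAO basis) and IAO charges are ours, at B3LYP-D3(BJ)/def2-SVP on the geometries of the RGD1 data set. The saddle point and the energies are that set's own: electronic energies at B3LYP-D3/TZVP in the gas phase, each side as the set optimised it, each molecule on its own. The set assigned the saddle point to this reaction with a trained classifier, and it reports no path followed from it at a DFT level.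

Geometry comes first in my notes. The optimised saddle point has C7-H5 at 1.39 Å at the transition state. For this forming bond, the forecast of 1.45 Å for C7-H5 was 0.06 Å too long, which counts as a hit. The hydrogen's other contact is C5-H5 at 1.36 Å. The heavy-atom bond of the ring shows up as N4-C7 at 1.99 Å. Here the forecast of 2.10 Å for N4-C7 was 0.11 Å too long, which counts as a hit.

Next, bond orders, to see what the lengths mean electronically. The computed picture has C7-H5 with a bond order of 0.39 and C5-N4 with a bond order of 1.22. For the two breaking bonds, the bond order of C5-H5 at the transition state, 0.44, and that of N4-C7, 0.41, are about the same.

How far has each bond come? In shares of change: C7-H5 has made 42% of its change in bond order at the transition state, C5-H5 has made 53% of its change in bond order, and N4-C7 has made 65% of its change in bond order. At the transition state, N4-C7 is further along than C7-H5. As a single figure for the ring, on average the three forming and breaking bonds stand at 53% of their change in bond order at the transition state. On the position of the saddle point, the blind forecast that the transition state would be late does not hold: this is a central transition state.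

Finally the energies. The two sides differ by a 28.9 kcal/mol reaction energy. For the way back there is a reverse barrier above the separate products that comes to 56.8 kcal/mol. The forward direction comes out with an 85.7 kcal/mol barrier above the reactant. The blind forecast of 82.0 kcal/mol for the barrier was 3.7 kcal/mol too low.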